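Which bonds have to be made and broken in `C[CH2:3][N:6]1C[C@H:4]1[CH3:2]>>C[CH-:3][N+:6]1=[CH:4]C1.[CH4:2]`, and how high is the barrier of this step? What changes in this step is this: a carbon-hydrogen bond forms, a carbon-carbon bond breaks, a carbon-hydrogen bond breaks and a carbon-nitrogen single bond becomes a double bond; the class of this step holds steps that start from one molecule, taken from two public data sets and computed anew, that share one pattern of such changes with it. In the steps of one class the same bonds change and the same ones share an atom; the members have at most 9 non-hydrogen atoms.

The reactant `C[CH2:3][N:6]1C[C@H:4]1[CH3:2]` is a single molecule, an aziridine: a three-membered ring of N6, C4 and one unlabelled methylene carbon, which is bonded to both of the other ring atoms. N6 carries an ethyl group, and the methylene carbon of that group is C3. C3 bears two hydrogens, H3 among them, and the unlabelled terminal methyl group of the ethyl chain. C4 is a stereocentre of the ring and bears one hydrogen and the methyl carbon C2. C3-H3 breaks, and H3 is lost from the ethyl group. C4-C2 breaks, and the methyl group is lost from the ring. C2-H3 forms, and this new bond joins those two departing atoms in methane, `C`. The second product is `C[CH-:3][N+:6]1=[CH:4]C1`, and the step thus starts from one molecule and ends with two. In this second product N6 bears a positive formal charge and is drawn with a double bond to C4. C4 now bears one hydrogen and the ring methylene carbon. C3 bears a negative formal charge, one hydrogen and its methyl group.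

In this class one molecule passes through the saddle point; its barriers here are measured from the minimum at the reactant end of the path, at B3LYP-D3(BJ)/def2-SVP, on that level's own geometries and harmonic frequencies, the gas ideal at 1 atm, 298.15 K. Zero-point energy, thermal enthalpy and entropy all change on the way up; the first two changes, and minus the temperature times the third, make the electronic barrier a free energy of activation. In electronic energy the barrier is 94.7 kcal/mol, in free energy 88.1 kcal/mol: this step's correction comes to -6.6 kcal/mol. The entropy term alone comes to -0.6 kcal/mol: a single molecule keeps its translation and nearly all its rotation on the way to the saddle point. Four in five of 38 counted steps of the class show a correction from -7.3 kcal/mol to -3.7 kcal/mol, median -5.9 kcal/mol; this step's correction lies inside that range. To estimate a further step of this class, take 5.9 kcal/mol off its electronic barrier and expect to be within 2.2 kcal/mol, as for at least four in five counted steps. 94.7 kcal/mol less 5.9 kcal/mol leaves 88.8 kcal/mol; computed: 88.1 kcal/mol; the gap, 0.7 kcal/mol, lies inside the margin.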